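`O=[C:1]=[CH:4]Br.C1COC([CH:7]=[O:6])O1`

Notes to self on this pair. Both reactions use the same ketene, `O=[C:1]=[CH:4]Br`, and both add it across the carbonyl group of an aldehyde. Reading the labels: C1 is the central ketene carbon, doubly bonded to its own oxygen and to C4, and C4 holds the bromine and a hydrogen. C7 is the aldehyde carbon and O6 its oxygen. Two new bonds form, C4-C7 and C1-O6, while C4-C1 and C7-O6 each drop to a single bond. The bromine stays on C4 and C1 keeps its oxygen. In both products the new ring is four-membered.

The one change is the group on C7. One reaction starts from `[O:6]=[CH:7]C1OCCO1`, the other from `[O:6]=[CH:7]C(F)F`. Each group joins C7 through a single carbon that also holds a hydrogen; in one group that carbon carries the oxygens of a dioxolane ring, in the other it carries the fluorines. The change therefore sits directly on an atom that gains a bond, and neither group has a bond of its own on the list of changes.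

Open questions. What does the swap do to the barrier? What happens to each new bond at the transition state? What charge sits on O6? Where does the step end?

Barrier comes first. The level is ωB97M-V/def2-TZVP//B3LYP-D3(BJ)/def2-SVP in the gas phase and the energies are given in electronic energy, unless something else is named; a barrier is counted from the separated molecules. In the calculation, from the difluoromethyl member to the 1,3-dioxolan-2-yl member the barrier in electronic energy above the separated molecules at ωB97M-V/def2-TZVP//B3LYP-D3(BJ)/def2-SVP in the gas phase goes down by 1.6 kcal/mol, from 17.3 kcal/mol to 15.7 kcal/mol.

Now the two transition states. By bond order is meant the Wiberg bond order in the IAO basis, by charge the IAO charge, at B3LYP-D3(BJ)/def2-SVP. How far along the path does each one stand? The transition state is early in both members.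

The group stands on C7. The bond to ask about next is C4-C7, the new bond at that very carbon. In the optimised structures, C4-C7 at the transition state of the 1,3-dioxolan-2-yl member, 2.20 Å, is longer than that bond at the transition state of the difluoromethyl member, 2.12 Å.

Then the other new bond, C1-O6, which closes at the oxygen joined to C7. For this bond, the computed structures have it that C1-O6 at the transition state of the difluoromethyl member, 2.01 Å, is longer than that bond at the transition state of the 1,3-dioxolan-2-yl member, 1.90 Å.

O6 is the atom next to the group's carbon attachment point, and its charge is the next thing to look at. By the computed charges, the charge on O6 at the transition state of the difluoromethyl member, -0.45 e, is more negative than that at the transition state of the 1,3-dioxolan-2-yl member, -0.41 e. Elsewhere among the reacting atoms, the two members are about the same in the charge on C4, the charge on C1 and the charge on C7, all at the transition state.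

Now the end of the step, the ring itself. On that score, the reaction energy in electronic energy between the separate, relaxed molecules of the two sides at ωB97M-V/def2-TZVP//B3LYP-D3(BJ)/def2-SVP in the gas phase for the difluoromethyl member, -40.2 kcal/mol, is higher than that for the 1,3-dioxolan-2-yl member, -42.2 kcal/mol.

Back to the barriers for a moment, where the barrier in electronic energy above the separated molecules at B3LYP-D3(BJ)/def2-SVP in the gas phase for the difluoromethyl member, 13.2 kcal/mol, is higher than that for the 1,3-dioxolan-2-yl member, 11.3 kcal/mol.

Does the C4-C7 distance at the transition state go along with the barrier here?

In this pair the lower barrier in electronic energy above the separated molecules at ωB97M-V/def2-TZVP//B3LYP-D3(BJ)/def2-SVP in the gas phase goes with the longer C4-C7 distance at the transition state.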